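Today's molecule: `c1ccc([CH2:7][N:2]([C:1]([c:4]2oc3ccccc3[cH:8]2)=[O:5])[CH3:3])c([NH2:6])c1`. I start at the far end, on the benzene ring that carries the primary amine, whose nitrogen holds H6. On the neighbouring ring carbon sits the methylene C7, and from C7 the chain steps onto N2. That nitrogen has no hydrogen: it holds C7, the methyl carbon C3 and the carbonyl carbon C1. C1 holds O5 and continues through C4 into a benzofuran, attached at the furan carbon beside the ring oxygen, with C8 as the next furan carbon along. The step is a turn about the carbon-nitrogen bond of a tertiary amide. The bond in play is C1-N2, with O5 and C4 on one of its ends and C7 and C3 on the other. Behind both geometries and energies stands a neural network potential named OrbMol v2.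

The drawing leaves plenty open. Which nitrogen substituent sits on the side of O5 at each end of the turn? Does N2 stay flat on the way over? How far does C1-N2 stretch? Does the amine keep H6 near O5, or does it swing toward N2? Do the benzofuran and the aminobenzyl group stay still? And what does the whole trip cost?

First, the layout around the carbonyl. The side of O5 is held by C7 at the start and by C3 at the end. The dihedral angle O5-C1-N2-C3 runs from about 180° through 59° at the saddle point to about 10°. The torsion angle O5-C1-N2-C7 reads -64° at the saddle point, against about -5° at the start and about -175° at the end. At the transition state C7 and C3 straddle the carbonyl plane and lean toward O5.

Now the axis and the atoms on it. At the transition state C1-N2 comes to 1.44 Å; it is 1.35 Å at the start and 1.36 Å at the end. The sum of the three bond angles at N2 goes from 360° at the start to about 330° in the transition state and to 360° at the end. C1-O5 runs from 1.23 Å through 1.21 Å in the transition state to 1.22 Å.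

Next comes the amine on the ring, which has two possible partners in this molecule. H6···O5 goes from 2.0 Å through 2.2 Å at the saddle point to 3.3 Å. The distance H6···N2 is 3.2 Å at the saddle, against 2.9 Å at the start and 2.3 Å at the end.

Finally, the groups hanging off the two ends of the axis. The group joined through N2-C7 turns as well. A turn about C1-C4 comes with the motion. At the saddle point the twist about C1-C4 (zero when flat) comes to about 0°; it is about 45° at the start and about 75° at the end.

On to the energies. Values are gas-phase electronic energy, counted from the first minimum, except where stated. The path crosses a saddle point 11.9 kcal/mol above the start in electronic energy and carries a barrier of 12.0 kcal/mol in free energy at 298 K, low modes treated after Grimme. The barrier comes from a single starting conformer. Counted from the start, the final form is 2.9 kcal/mol higher in electronic energy. In free energy at 298 K the end lies at 2.3 kcal/mol against the start. The final form faces a return barrier of 9.0 kcal/mol in electronic energy. The potential stands in for ωB97M-V with def2-TZVPD. These notes cover one path between two rotamers. Only one of the two ways over the top was followed.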